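`[CH:2]#[N+:6][S-:9].N#CC[N:1]=[CH2:4]>>N#CC[N:1]1[CH:2]=[N:6][S:9][CH2:4]1`

`FC(F)[C:2]#[N+:6][S-:9].N#CC[N:1]=[CH2:4]>>N#CC[N:1]1[C:2](C(F)F)=[N:6][S:9][CH2:4]1`

The pair shown is made of two reactions of a single class: each time, from left to right as drawn, a 1,3-dipolar cycloaddition of a nitrile sulfide to an imine.

Same in both reactions: the imine on the left-hand side, with N1 double-bonded to the methylene carbon C4 and a cyanomethyl group on N1. Each left-hand side holds two separate molecules, this imine and a nitrile sulfide. The nitrile sulfide's chain runs C2, N6, S9, with a triple bond between C2 and N6, a formal positive charge on N6 and a formal negative charge on S9. Each right-hand side is a single molecule with no formal charges, built on a five-membered ring of two carbons, two nitrogens and one sulfur. Two bonds are new on the right-hand side: C2-N1 forms, and S9-C4 forms. As drawn, no link between atoms is gone, but two bonds are reduced in order: N1-C4 drops to a single bond, and C2-N6 is a double bond on the right-hand side. The hydrogen member has a hydrogen on C2 on each side; the difluoromethyl member has a difluoromethyl group there. The changed group is directly on C2, an atom whose bonds change: on the left-hand side at the carbon end of the nitrile sulfide, on the right-hand side on the ring carbon between N1 and N6.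

One definition serves both members: right-hand side less left-hand side, taken between the separate, relaxed molecules of the two sides; neither kind of energy has structures of its own: structures and harmonic frequencies are those of B3LYP-D3(BJ)/def2-SVP; which member has the lower, that is the more negative, reaction energy is said only for differences above 1.0 kcal/mol; the reaction energies compared come from the single level B3LYP-D3(BJ)/def2-SVP, for the gas phase; in the zero-point-corrected energy each molecule's electronic energy is raised by the zero-point energy of its harmonic vibrations.

The hydrogen member has a reaction energy of -46.4 kcal/mol in electronic energy, the difluoromethyl member one of -50.4 kcal/mol; the difluoromethyl member's reaction energy is the lower of the two, by 4.0 kcal/mol.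

Taken in the zero-point-corrected energy, the reaction energy is -41.5 kcal/mol in the hydrogen member's case and -46.3 kcal/mol in the difluoromethyl member's: the difluoromethyl member is lower in reaction energy by 4.8 kcal/mol.

The difference, the difluoromethyl member's reaction energy less the hydrogen member's, is what a formal exchange would cost or give: the difluoromethyl member's reaction forwards together with the hydrogen member's backwards.

As the kind of energy changes, the hydrogen member's reaction energy shifts by +4.9 kcal/mol, the difluoromethyl member's by +4.1 kcal/mol; the difference was -4.0 kcal/mol and becomes -4.8 kcal/mol: a change of 0.8 kcal/mol.

From 58 reactions of this class 71 pairs were formed and counted: 0.6 kcal/mol is the median size of a difference's change, 4.0 kcal/mol that of a reaction energy's shift; in eight pairs out of ten the change is 1.0 kcal/mol or less; ranking is possible in electronic energy for 54 pairs: in the zero-point-corrected energy the ranking comes out the same in 51, opposite in none, too close to call in 3; this pair was itself counted for the class.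

Given a further pair from this class, no correction is applied: the difference in electronic energy is taken over in the zero-point-corrected energy, and eight times out of ten that misses by 1.0 kcal/mol or less; of the 54 ranked pairs the ranking survives in 51; single reaction energies are shifted at least twice as much, 4.0 kcal/mol against 0.6 kcal/mol in the median; whether the harmonic treatment is right in itself, these counts do not say.

The rule, applied to this pair, misses by 0.8 kcal/mol, within the 1.0 kcal/mol allowed; the ranking is the same both times: the difluoromethyl member lies lower in electronic energy and in the zero-point-corrected energy.

How often such an estimate holds was counted on some computed cases of the class; for further cases it may hold less often.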